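What happens in `c1c(N2CCCCC2)c(OC[CH:2]=[CH2:6])[c:3]c(/C=C2/c3c(cc(c(c3)OC)OC)C(=O)O2)c1>>c1cc(N2CCCCC2)c2[c:3](c1/C=C1/c3c(cc(OC)c(OC)c3)C(=O)O1)[C@H:2]([CH2:6])CO2`, and how high is the climb?

Let us begin with the neighbours of the reacting atoms. C3 is the ring carbon that carries the unpaired electron in the reactant. One of its two ring neighbours bears the ether oxygen, and the other bears the exocyclic carbon-carbon double bond that links this ring to the lactone part of the molecule. The piperidine ring sits on the carbon next to the oxygen-bearing one. From the ether oxygen, a methylene group links to C2, and C2 is double-bonded to C6, the terminal carbon of the allyl group.

What happens here is an attack of an aryl radical on an allyl group that makes a five-membered ring.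

Now compare the two drawn sides. C2-C3 forms, so the aryl carbon bonds to the inner alkene carbon, and C6 stays outside the new ring. C6-C2 falls to a single bond, and in the product C6 is a methylene end with the unpaired electron.

How far apart are C2 and C3 at the transition state? The calculation places C2-C3 at 2.32 Å in the transition state, and C2-C3 at 1.52 Å in the path's last minimum.

And what of the alkene bond? The optimised structures have C6-C2 measuring 1.32 Å in the path's first minimum, C6-C2 at 1.34 Å at the transition state and C6-C2 at 1.49 Å in the path's last minimum.

How high is the climb, and where does the step finish? For these energies, gas-phase electronic energy is meant, measured from the path's first minimum.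

Both geometries and energies rest on a neural network potential, OrbMol v2.

The ring closure has a 4.6 kcal/mol barrier. One starting conformer underlies the barrier.

This step has a reaction energy of -33.5 kcal/mol from one end of the path to the other. The potential imitates ωB97M-V with def2-TZVPD.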